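Read the groups around the reacting atoms straight off the drawing: `CC(=O)c1ccc(-c2ccc[n:6][c:4]2[N:8]=[N+:5]=[N-:3])cc1>>CC(=O)c1ccc(-c2ccc[n:6]3[c:4]2[n:8][n:5][n:3]3)cc1`. As drawn, from left to right, this step is an azide-tetrazole ring closure.

The reactant, `CC(=O)c1ccc(-c2ccc[n:6][c:4]2[N:8]=[N+:5]=[N-:3])cc1`, is a pyridine with two substituents, one of them on the carbon beside the ring nitrogen. That ring nitrogen is N6, and it bears no group of its own. The carbon beside it is C4, and C4 carries the azide group through N8. The azide is a chain of three nitrogens, N8, N5 and N3, with N8 on C4, the formal plus charge on N5 and the formal minus charge on the end atom, N3.

On its other side, C4 is bonded to a ring carbon that carries the second substituent, an aryl group. This is a benzene ring with an acetyl group para to the bond that joins the two rings. The acetyl group sits on that benzene ring, and none of the labelled atoms bears it. The three remaining carbons of the pyridine ring each carry a hydrogen.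

The azide end and the ring nitrogen belong to one molecule, so this step has one reactant and one product, and no atom enters or leaves. N6-N3 forms, joining the ring nitrogen to the end atom of the azide. That is the one new bond, and no bond breaks as drawn.

The product, `CC(=O)c1ccc(-c2ccc[n:6]3[n:3][n:5][n:8][c:4]23)cc1`, has a five-membered ring made of N6, C4, N8, N5 and N3, and this ring shares N6 and C4 with the pyridine ring. C4-N8 and N5-N3 are both bonds of this new ring. The formal charges of the azide are gone from the drawing of the product, and every atom there is neutral. The aryl group stays on its carbon beside C4, with the acetyl group on it as before.

Counted from the minimum at the reactant end of the path, the energies are electronic, at B3LYP-D3(BJ)/def2-SVP in the gas phase; how far a bond has come is measured by the share made of its change in Wiberg bond order from end to end of the path. This step's barrier is 19.4 kcal/mol and its reaction energy -1.3 kcal/mol. At the saddle point N6-N3 measures 2.02 Å (bond order 0.42). 34%: so far the forming bond has come at the saddle point; over 382 steps of the class, computed alike, the median is 36%, and the middle eight tenths run from 23% to 39%: this step lies inside that span. Cut in two at their median reaction energy, +0.9 kcal/mol, these steps part so: the half with the lower reaction energies has its saddle points at a median of 25%, the other half at 38%: in this class the bonds have come less far at the saddle points of the steps with the lower reaction energies; this step is of the half with the lower reaction energies. Three classes, computed alike and ordered by their median reaction energies, each with that median and, behind it, the median of how far the bonds have come at its saddle points: a 1,3-dipolar cycloaddition of an azide to an alkyne, 145 steps: -66.6 kcal/mol, 22%; a [2+2] cycloaddition of two ketenes to a 4-alkylidene beta-lactone (the diketene type), 251 steps: -30.8 kcal/mol, 33%; this step's class, 382 steps: +0.9 kcal/mol, 36%. At the more reliable ωB97M-V/def2-TZVP the median reaction energy for this step's class would be about -5 kcal/mol in place of +0.9 kcal/mol, so over half of the steps counted for it are downhill, not uphill.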